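`CC[N:4]=[N+:9]=[N-:5].COC(=O)CC[C:2]#[CH:6]>>CC[n:4]1[n:9][n:5][c:2](CCC(=O)OC)[cH:6]1`

`CC[N:4]=[N+:9]=[N-:5].c1ccc(C[C:2]#[CH:6])nc1>>CC[n:4]1[n:9][n:5][c:2](Cc2ccccn2)[cH:6]1`

One class holds both reactions shown: taken from left to right as drawn, either one is a 1,3-dipolar cycloaddition of an azide to an alkyne.

Same in both: the left-hand side holds ethyl azide, with the ethyl group on N4, N9 in the middle and N5 at the end, plus a separate terminal alkyne, where C6 carries the hydrogen and C2 carries a methylene carbon. The right-hand side of each reaction is a single molecule built around a five-membered ring of three nitrogens and two carbons. Going round that ring, the atoms run N4, N9, N5, C2, C6. The new bonds are N4-C6 and N5-C2, and these are the two links that join azide and alkyne. As drawn, no atoms are cut apart: N9-N5 and C6-C2 are both still present on the right-hand side as ring bonds, and C6-C2 is no longer the triple bond of the alkyne. The one changed group hangs on the methylene carbon attached to C2. In the (methoxycarbonyl)methyl member it is the (methoxycarbonyl)methyl group; in the 2-pyridyl member it is the 2-pyridyl group, joined through the ring carbon next to the pyridine nitrogen. On both sides of both reactions, that methylene carbon stands between C2 and the changed group, which therefore sits further off and is on no atom whose bonds change, nor next to one.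

Reactants and products keep their gas-phase structures, and the solvent model is applied to these in a single-point calculation; the reaction energies compared are electronic ones, from the single level B3LYP-D3(BJ)/def2-SVP; a difference of 1.0 kcal/mol or less is too close to call; above that, the lower reaction energy is the more negative or less positive one; one definition serves both members: right-hand side less left-hand side, taken between the separate, relaxed molecules of the two sides.

Taken in the gas phase, the reaction energy is -77.2 kcal/mol in the (methoxycarbonyl)methyl member's case and -76.1 kcal/mol in the 2-pyridyl member's; the (methoxycarbonyl)methyl member's reaction energy is the lower of the two, by 1.1 kcal/mol.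

In a conductor-like polarizable continuum model of toluene, -77.5 kcal/mol is computed as the reaction energy of the (methoxycarbonyl)methyl member, -76.7 kcal/mol as that of the 2-pyridyl member: a difference of 0.8 kcal/mol, too close to call.

Run the 2-pyridyl member's reaction forwards and the (methoxycarbonyl)methyl member's backwards, on paper: the energy of that exchange is the 2-pyridyl member's reaction energy less the (methoxycarbonyl)methyl member's.

From the gas phase to the conductor-like model of toluene, -0.3 kcal/mol is the shift of the (methoxycarbonyl)methyl member's reaction energy and -0.6 kcal/mol that of the 2-pyridyl member's: the difference goes from +1.1 kcal/mol to +0.8 kcal/mol, a change of 0.3 kcal/mol.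

Within the class (420 counted pairs from 327 reactions), 0.2 kcal/mol is the median size of a difference's change, 0.6 kcal/mol that of a reaction energy's shift; in eight pairs out of ten the change is 0.6 kcal/mol or less; a lower member is named in the gas phase in 264 pairs; in the conductor-like model of toluene that member stays lower in 237, gives way in none, and the call is too close in 27; that count includes this pair.

If the pair is a new one of this class, estimate the difference in the conductor-like model of toluene by the one in the gas phase; eight times out of ten the two lie within 0.6 kcal/mol; the ranking is kept in 237 of 264 ranked pairs; for a single reaction energy the median shift is 0.6 kcal/mol, two times the difference's 0.2 kcal/mol or more; the counts compare one setting with the other and give no verdict on the continuum model.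

Held against that rule, this pair's difference changes by 0.3 kcal/mol, within the rule's 0.6 kcal/mol; and a ranking is possible in the gas phase (the (methoxycarbonyl)methyl member lower) but not in the conductor-like model of toluene.

How often such an estimate holds was counted on some computed cases of the class; for further cases it may hold less often.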